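`[H]/[N:2]=[NH+:7]\[C-:9](C)O.C[CH3:8]`

Before any number is trusted, what has to happen to the atoms? C9-C8 forms, N2-H8 forms, and C8-H8 breaks. The partners are `[H]/[N:2]=[NH+:7]\[C-:9](C)O` and ethane, `C[CH3:8]`. As drawn, C9 carries a formal negative charge, a methyl group and a hydroxyl group; its neighbour N7 carries the formal positive charge and is doubly bonded to N2. Ethane gives up H8 from C8, and what remains of it ends on C9. The product, `C[C:9](O)([NH:7][NH2:2])[CH2:8]C`, has no formal charges, and N7 and N2 are joined by a single bond.

What has to be known next is where the structures come from. The saddle point and the minima on both sides of it were optimised at B3LYP-D3(BJ)/def2-SVP in the gas phase; each of the other levels is a single point on those structures. A convention must also be fixed before an energy is named: energies are given in electronic energy at B3LYP-D3(BJ)/def2-SVP in the gas phase, unless something else is named, and a barrier is counted from the separated molecules.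

Two things are open. What does going from the level of the geometries to each of the other levels do to the barrier? And how high is the barrier at each of them?

The shifts come before the barriers. The same functional and basis set without the dispersion term is the nearest variant to ask about: set against B3LYP-D3(BJ)/def2-SVP, B3LYP/def2-SVP//B3LYP-D3(BJ)/def2-SVP raises the barrier, counted from the separated molecules, by 5.7 kcal/mol, both in electronic energy in the gas phase. Next in line is a different functional with the triple-zeta basis set: set against B3LYP-D3(BJ)/def2-SVP, M06-2X/def2-TZVP//B3LYP-D3(BJ)/def2-SVP raises the barrier, counted from the separated molecules, by 4.9 kcal/mol, both in electronic energy in the gas phase. The remaining level uses that same basis set: set against B3LYP-D3(BJ)/def2-SVP, ωB97M-V/def2-TZVP//B3LYP-D3(BJ)/def2-SVP raises the barrier, counted from the separated molecules, by 4.1 kcal/mol, both in electronic energy in the gas phase.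

A shift tells nothing without the quantity it is counted from. What, then, are the barriers themselves, taken in the same order of levels? According to the calculation, keeping the structures of the saddle point and of the minima on both sides as B3LYP-D3(BJ)/def2-SVP gave them, the barrier in electronic energy above the separated molecules in the gas phase is 31.1 kcal/mol at B3LYP-D3(BJ)/def2-SVP, 36.7 kcal/mol at B3LYP/def2-SVP, 36.0 kcal/mol at M06-2X/def2-TZVP and 35.1 kcal/mol at ωB97M-V/def2-TZVP.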